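`[cH:3]1[cH:10][n:5][n:4][cH:1][n:8]1.CC(C)(C)[CH:7]=[CH2:9]>>CC(C)(C)[C@H:7]1[C@@H:1]2[N:4]=[N:5][C@@H:10]([CH:3]=[N:8]2)[CH2:9]1`

`[cH:3]1[cH:10][n:5][n:4][cH:1][n:8]1.CC(=O)N[CH:7]=[CH2:9]>>CC(=O)N[C@H:7]1[C@@H:1]2[N:4]=[N:5][C@@H:10]([CH:3]=[N:8]2)[CH2:9]1`

Read from left to right, both reactions drawn here are of one class: each is a Diels-Alder reaction of an azine with an alkene or allene.

In the tert-butyl member and the acetamido member alike, the azine is one six-membered ring of three carbon atoms, C1, C3 and C10, and three nitrogen atoms, N4, N5 and N8; N4 and N5 are neighbours, and N8 stands between C1 and C3. Its partner in each is a monosubstituted alkene with the double bond C9-C7, where C9 is a methylene end. Two bonds form in both reactions, C10-C9 and C1-C7, and they join the alkene across the ring at C1 and C10; no bond breaks outright. C9-C7 drops to a single bond. In the ring, C10-N5, N4-C1, C3-C10 and C1-N8 each drops to a single bond, while N5-N4 rises to a double bond and C3-N8 rises to a double bond. The one group that is changed stands on C7, an atom that gains a bond: in the tert-butyl member it is the tert-butyl group, joined through its central carbon, and in the acetamido member the acetamido group, joined through its nitrogen atom. Each product is a bicycle with C1 and C10 as bridgeheads, linked by three two-atom bridges: N5-N4, C3-N8 and C9-C7.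

Each structure is the one optimised in the gas phase, and the solvent model is laid on it by a single point; the two barriers have one kind of zero: the separated molecules; every barrier below is an electronic energy at B3LYP-D3(BJ)/def2-SVP; a gap is called only where it is larger than 1.0 kcal/mol. In the gas phase one finds a barrier of 17.2 kcal/mol for the tert-butyl member and of 16.4 kcal/mol for the acetamido member; the gap, 0.8 kcal/mol, is too close to call. The tert-butyl member comes to a barrier of 17.4 kcal/mol in a conductor-like polarizable continuum model of acetonitrile, the acetamido member to one of 16.0 kcal/mol: the acetamido member has the lower one, by 1.4 kcal/mol. From the gas phase to the conductor-like model of acetonitrile the tert-butyl member's barrier moves by +0.2 kcal/mol and the acetamido member's by -0.4 kcal/mol; the acetamido member's barrier less the tert-butyl member's makes a gap of -0.8 kcal/mol before the change and of -1.4 kcal/mol after, a move of 0.6 kcal/mol. With 406 pairs of 314 reactions of this class counted, a single barrier moves by a median of 1.1 kcal/mol, the gap of a pair by a median of 0.7 kcal/mol, signs left aside; eight of ten gaps keep within 1.4 kcal/mol; of the 254 pairs whose gap is called in the gas phase, the order is kept in the conductor-like model of acetonitrile by 192, turned round by 5 and too close to call for 57; this pair is one of those counted. Should a further pair of this class come up, the gap in the gas phase stands for the gap in the conductor-like model of acetonitrile, give or take 1.4 kcal/mol in eight cases of ten; a barrier by itself moves by 1.1 kcal/mol in the median, more than a gap (0.7 kcal/mol) but less than twice as far; these numbers are on the change of medium alone, not on how true the continuum model is. For this pair the gap's move is 0.6 kcal/mol: within the 1.4 kcal/mol of eight in ten; and an order that cannot be called in the gas phase is called in the conductor-like model of acetonitrile: the lower barrier is the acetamido member's.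

How often such an estimate holds was counted on some computed cases of the class; for further cases it may hold less often.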